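`CC[CH:4]=[N+:3]=[N-:7].c1coc([C:5]#[CH:8])n1>>CC[C@@H:4]1[N:3]=[N:7][C:5](c2ncco2)=[CH:8]1`

`[CH2:4]=[N+:3]=[N-:7].c1coc([C:5]#[CH:8])n1>>c1coc([C:5]2=[CH:8][CH2:4][N:3]=[N:7]2)n1`

The two reactions shown share their class: either one, taken from left to right as drawn, is a 1,3-dipolar cycloaddition of a diazo compound to an alkyne.

Same in both: the alkyne partner, terminal, with the triple bond between C5 and C8 and an oxazole ring on C5, and a diazo chain of C4, N3 and N7. The left-hand side of each reaction is these two separate molecules, the diazo compound and the alkyne. The right-hand side of each is one molecule with a new ring of five atoms, running C4, N3, N7, C5, C8. Two bonds are new on the right: C4-C8 and N7-C5. No bond breaks outright, but C4-N3, double on the left, drops to a single bond, and C8-C5, triple on the left, is a double bond on the right. The formal plus on N3 and the formal minus on N7 are gone. Now the one changed group. In the ethyl member, C4 of the diazo compound carries an ethyl group and one hydrogen; the hydrogen member has a second hydrogen on C4 in place of the ethyl group. On the right-hand side that group is still on C4, now a ring carbon bonded to N3 and C8. On both sides, then, it sits directly on an atom whose bonds change.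

A difference of 1.0 kcal/mol or less is too close to call; above that, the lower reaction energy is the more negative or less positive one; structures are not part of the comparison: reactants and products are those optimised at B3LYP-D3(BJ)/def2-SVP for both levels; the four reaction energies are electronic energies, computed for the gas phase; either member's reaction energy is a difference between the separate, relaxed molecules of the two sides: right-hand side less left-hand side.

At B3LYP-D3(BJ)/def2-SVP, -59.2 kcal/mol is computed as the reaction energy of the ethyl member, -57.3 kcal/mol as that of the hydrogen member; the difference comes to 1.9 kcal/mol, and the lower value belongs to the ethyl member.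

The reaction energies at B3LYP-D3(BJ)/def2-TZVP are -53.9 kcal/mol (the ethyl member) and -52.6 kcal/mol (the hydrogen member), so that the ethyl member lies 1.3 kcal/mol lower.

Subtracting the ethyl member's reaction energy from the hydrogen member's gives the energy of a formal exchange: the hydrogen member's reaction forwards, the ethyl member's backwards.

The step from B3LYP-D3(BJ)/def2-SVP to B3LYP-D3(BJ)/def2-TZVP changes the reaction energy of the ethyl member by +5.3 kcal/mol and that of the hydrogen member by +4.7 kcal/mol; with its sign, the difference is +1.9 kcal/mol before and +1.3 kcal/mol after the change, 0.6 kcal/mol apart.

In this class, where 566 pairs of 491 reactions are counted, signs aside, the median is 5.3 kcal/mol for a reaction energy's shift and 0.6 kcal/mol for a difference's change, and 1.2 kcal/mol bounds the change in eight pairs out of ten; a lower member can be named at B3LYP-D3(BJ)/def2-SVP in 448 pairs: at B3LYP-D3(BJ)/def2-TZVP the same member is lower in 390, the other in 3, and the call is too close in 55; this pair was itself counted for the class.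

On a further pair from this class, the difference at B3LYP-D3(BJ)/def2-SVP is kept as the estimate at B3LYP-D3(BJ)/def2-TZVP, with 1.2 kcal/mol either way covering eight cases out of ten; the lower member stays the lower in 390 of 448 pairs that can be ranked; single reaction energies are shifted at least twice as much, 5.3 kcal/mol against 0.6 kcal/mol in the median; the accuracy of either level is not what these counts test.

The rule, applied to this pair, misses by 0.6 kcal/mol, within the 1.2 kcal/mol allowed; at B3LYP-D3(BJ)/def2-SVP as at B3LYP-D3(BJ)/def2-TZVP, the lower reaction energy belongs to the ethyl member.

How often such an estimate holds was counted on some computed cases of the class; for further cases it may hold less often.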